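I start at the reactant end, with the two partners as drawn. The reaction is `N=[C:9]=[N:8][CH:2]=[CH2:4].C=[CH:5]O>>[H]/N=[C:9](/[N:8]=[CH:2]\[CH3:4])[C:5](=C)O`.

I read the left partner. `[CH2:4]=[CH:2][N:8]=[C:9]=N` is a chain: a terminal nitrogen, then C9, then N8, then C2, then C4. C9 has double bonds to both nitrogens. C2 has a double bond to C4, and C4 is a methylene end. The right partner is `C=[CH:5]O`. C5 carries the hydroxyl group, the hydrogen H5 and a double bond to a methylene carbon.

Now the product side. The former H5 stands on C4, and C4 is a methyl carbon. C5 is joined to C9. C5 keeps its hydroxyl group and its double bond to the methylene carbon. The terminal nitrogen keeps its double bond to C9.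

So I count. Two bonds form: C4-H5 and C9-C5. One breaks: C5-H5. Three others change their order as drawn. C9-N8 drops to a single bond. C2-N8 rises to a double bond. C4-C2 drops to a single bond. I trace the atoms round: C4, C2, N8, C9, C5, H5, back to C4. In the calculation, the reacting atoms at the transition state form a ring of six atoms.

Four things are open. How high is the top of the path? Where does the transition state lie? Do the bonds change together or one after the other? Does the path stop at an intermediate?

I fix my terms. Energies are given in electronic energy at B3LYP-D3(BJ)/def2-SVP in the gas phase, unless something else is named, and a barrier is counted from the complex of the two partners. Also, by bond order is meant the Wiberg bond order in the IAO basis.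

Now the path. I keep my eye on three bonds: C4-H5, C9-C5 and C5-H5. I look at them near the reactant end. At 3% of the stretch of the path in which the bonds change the electronic energy at B3LYP-D3(BJ)/def2-SVP in the gas phase is 18.1 kcal/mol above the complex of the two partners, with C4-H5 at 1.96 Å (bond order 0.04), C9-C5 at 2.37 Å (0.07), C5-H5 at 1.09 Å (0.89).

Next I go to the saddle point. Where does it sit? The transition state comes at 57% of the stretch of the path in which the bonds change. I want the same three bonds there. At 57% of the stretch of the path in which the bonds change the electronic energy at B3LYP-D3(BJ)/def2-SVP in the gas phase is 43.4 kcal/mol above the complex of the two partners, with C4-H5 at 1.60 Å (bond order 0.29), C9-C5 at 1.83 Å (0.55), C5-H5 at 1.26 Å (0.58).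

How high is that top? The calculation gives a 43.4 kcal/mol barrier in electronic energy above the complex of the two partners at B3LYP-D3(BJ)/def2-SVP in the gas phase, beside a 48.1 kcal/mol barrier in electronic energy above the complex of the two partners at ωB97M-V/def2-TZVP//B3LYP-D3(BJ)/def2-SVP in the gas phase. I place the saddle point by its bonds. Judged by how far the bond changes have come, the transition state is central.

Now the sequence, bond by bond. C9-C5 reaches half of its change at 54% of the stretch of the path in which the bonds change, C5-H5 reaches half of its change at 62% of that stretch, and C4-H5 reaches half of its change at 64% of that stretch. At the saddle point itself, where does C9-C5 stand against the two bonds to H5? At the transition state, C9-C5 is further along than C4-H5, and at the transition state, C9-C5 is further along than C5-H5.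

Does the path stop at an intermediate? The path has a single stage. Settled.

Next I look at H5 between C5 and C4. At 75% of the stretch of the path in which the bonds change the electronic energy at B3LYP-D3(BJ)/def2-SVP in the gas phase is 25.7 kcal/mol above the complex of the two partners, with C4-H5 at 1.19 Å (bond order 0.76), C9-C5 at 1.75 Å (0.77), C5-H5 at 1.69 Å (0.14). At 75% of that stretch the path is not yet at its end: the energy there lies 43.8 kcal/mol above the minimum at the product end of the path. For the step as a whole, I am left with a -18.1 kcal/mol reaction energy in electronic energy between the minima at the two ends of the path at B3LYP-D3(BJ)/def2-SVP in the gas phase.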